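On seeing the structures, the forecaster thought of the nitrogen-nitrogen-oxygen chain as an exceptionally reluctant dipole. The step as drawn is `[N-:6]=[N+:1]=[O:5].CC(=O)N[CH:2]=[CH2:3]>>CC(=O)N[C@@H:2]1[N:6]=[N:1][O:5][CH2:3]1`. As drawn, from left to right, this step is a 1,3-dipolar cycloaddition of nitrous oxide to an alkene. Partner A is `[N-:6]=[N+:1]=[O:5]`, which bears N1, O5 and N6, and partner B is `[CH2:3]=[CH:2]NC(C)=O`, which bears C2 and C3. Two bonds form, N6-C2 and O5-C3, and they close a five-membered ring.

How high should the barrier be? The forecaster reasoned that the pi system of partner A would be strongly stabilised and that both of its ends would be poorly polarised for bond formation. It reasoned that the acetamido nitrogen of partner B would donate into the alkene and would place negative charge on C3. C2 should carry partial positive character. N6 was expected to be the more electrophilic end of the dipole. The natural alignment would then bring N6 to C3. The pairing as drawn, N6 with C2 and O5 with C3, was expected to run against that alignment. The forecaster concluded that the step should be somewhat disfavoured, and it reasoned its way to a figure for the barrier above the complex of the two partners.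

What should the transition state look like? The forecaster thought the nitrogen end would be the better electron acceptor. It expected N6-C2 to be the shorter of the two new bonds. It expected O5-C3 to be the longer one, since O5 should be the weaker partner and C3 should have to reorganise its donated density. The forecaster reasoned that the ring closure would release energy overall. It judged that the transition state would therefore be central.

How high is the climb in the calculation? Unless something else is named, barriers are counted from the complex of the two partners and given in electronic energy, in the gas phase, at PBE0-D3(BJ)/def2-TZVP//B3LYP-D3(BJ)/def2-SVP. Keeping the structures of the saddle point and of the minima on both sides as B3LYP-D3(BJ)/def2-SVP gave them, the barrier in electronic energy above the complex of the two partners in the gas phase is 31.9 kcal/mol at B3LYP-D3(BJ)/def2-SVP, 30.0 kcal/mol at B3LYP/6-31G(d), 28.7 kcal/mol at B3LYP-D3(BJ)/6-31G(d), 35.7 kcal/mol at ωB97M-V/def2-TZVP and 32.7 kcal/mol at PBE0-D3(BJ)/def2-TZVP. The blind forecast of 30.0 kcal/mol for the barrier in electronic energy above the complex of the two partners at PBE0-D3(BJ)/def2-TZVP//B3LYP-D3(BJ)/def2-SVP in the gas phase was 2.7 kcal/mol too low.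

Where does the path end? Between its two ends the calculation places a reaction energy of -2.1 kcal/mol at PBE0-D3(BJ)/def2-TZVP//B3LYP-D3(BJ)/def2-SVP in the gas phase, in electronic energy, between the minima at the two ends of the path.

Which pair of frontier orbitals stands closer across the two partners? The gap from the HOMO of partner A to the LUMO of partner B at B3LYP-D3(BJ)/def2-SVP, 9.0 eV, is larger than the gap from the HOMO of partner B to the LUMO of partner A at B3LYP-D3(BJ)/def2-SVP, 5.8 eV.

Does the surrounding medium shift the climb? The barrier, counted from the separated molecules, falls by 1.6 kcal/mol on the way from the gas phase into the SMD (solvation model based on density) continuum model of acetonitrile, at B3LYP-D3(BJ)/def2-SVP, in electronic energy. For the other solvent, the barrier, counted from the separated molecules, moves by 0.9 kcal/mol on the way from the gas phase into the SMD (solvation model based on density) continuum model of toluene, at B3LYP-D3(BJ)/def2-SVP, in electronic energy: the two values count as about the same.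

What kind of path is this, and what does its saddle point measure? The path has a single stage, and the saddle point carries a single imaginary frequency of 482i cm-1. The optimised structure has O5-C3 measuring 1.98 Å at the transition state. The forecast of 2.25 Å for O5-C3 was 0.27 Å too long. The other new bond shows N6-C2 measuring 2.06 Å. The forecast of 2.05 Å for N6-C2 was 0.01 Å too short, which counts as a hit. But the guess that N6-C2 would be the shorter of the two new bonds did not hold.

Charges are IAO charges and bond orders are Wiberg bond orders in the IAO basis, at B3LYP-D3(BJ)/def2-SVP. How far have the bonds come at the saddle point? The new bonds appear as O5-C3 with a bond order of 0.41 at the transition state and N6-C2 with a bond order of 0.41. The bonds of the two partners stand as O5-N1 with a bond order of 1.36, C3-C2 with a bond order of 1.40 and N6-N1 with a bond order of 2.08. The two forming bonds have made 44% of their change in bond order on average, and the calculation assigns a synchronicity of 0.99 at the transition state. The blind forecast that the transition state would be central holds: this is a central transition state.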